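`CO[CH2:6][CH2:1]C=O`

Four atoms make up the ring at the saddle point of this step, C6, H6, H1 and C1, and the reaction that passes through it is drawn as `CO[CH2:6][CH2:1]C=O>>CO/[CH:6]=[CH:1]\C=O.[H][H]`. In this step a hydrogen-hydrogen bond forms, two carbon-hydrogen bonds break and a carbon-carbon single bond becomes a double bond; the steps of its class, steps that start from one molecule, taken from two public data sets and computed anew, all share this pattern of bonds between the same elements. For the class it counts which bonds change and which of them share an atom, nothing else in the molecule; no member has more than 9 non-hydrogen atoms.

What is the starting molecule? It is an open chain of three carbons, an aldehyde carbon at one end and a methylene carbon with a methoxy group at the other. The methylene carbon in the middle joins the two.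

What sits at the reacting carbons? C6 bears the methoxy oxygen, H6 and another hydrogen. C1 bears the aldehyde carbon, H1 and another hydrogen. C6 and C1 are neighbours, joined by a single bond.

Which bonds change? C6-H6 breaks, and C1-H1 breaks. H6-H1 forms. C6-C1 rises to a double bond.

What is new in the products? One product is a molecule of dihydrogen, made of H6 and H1. The other is an unsaturated aldehyde in which C6 bears the methoxy oxygen and one hydrogen, and C1 bears the aldehyde carbon and one hydrogen. As drawn, the methoxy oxygen and the aldehyde carbon stand on the same side of the new double bond.

The two barriers told here count from the minimum at the reactant end of the path; in this class one molecule passes through the saddle point; all at B3LYP-D3(BJ)/def2-SVP in the gas phase, the geometries and harmonic frequencies too. A barrier with zero-point energy is the electronic barrier plus the change in the energy that vibrations retain at absolute zero. The electronic barrier of this step, 96.8 kcal/mol, becomes 90.7 kcal/mol with zero-point energy: the correction amounts to -6.1 kcal/mol. Counted over 87 of the class's steps, the correction has a median of -6.7 kcal/mol; the middle four fifths reach from -7.6 kcal/mol to -5.9 kcal/mol; the step told here lies inside that range. On a further step of the class take 6.7 kcal/mol off the electronic barrier and keep a margin of 0.9 kcal/mol: that held in at least four of five counted steps. The rule's answer for this step is 90.1 kcal/mol, the calculated barrier 90.7 kcal/mol; they part by 0.6 kcal/mol: inside the margin.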